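The forecaster in this case could see the two structures, the bonds that change, the level, the medium and the question asked. It could see no energy, no distance, no bond order and no charge.

The reaction as drawn is `C[S:1][O:2][CH2:7][C:9]#[C:6]c1ccccc1F>>C[S@@:1](=[O:2])[C:6](c1ccccc1F)=[C:9]=[CH2:7]`. The step drawn here, read from left to right, is a [2,3]-sigmatropic rearrangement of a propargylic sulfenate to an allenyl sulfoxide.

On the left of the arrow, S1 carries a methyl group and is bonded to O2. O2 is bonded to the methylene carbon C7, and C7 is bonded to C9. C9 is joined by a triple bond to C6, and C6 bears the fluorophenyl ring, with the fluorine ortho to the alkyne. On the right of the arrow, S1 holds the methyl group, the sulfoxide oxygen O2 and C6, while C6, C9 and C7 make up an allene. C6-S1 forms and C7-O2 breaks. C9-C7 and O2-S1 each rise to a double bond, and C6-C9 drops from a triple to a double bond. The reacting atoms S1, O2, C7, C9 and C6 form a ring of five atoms at the transition state.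

The forecaster reasoned that the weak sulfenate linkage would give way to a much more stable sulfur-oxygen arrangement, and it expected a strongly downhill step. The forecaster argued that this strong driving force should push the transition state toward the reactant side, so it judged that transition state to be early. The forecaster pictured a soft, polarizable sulfur that could reach far across the ring. The forming C6-S1 bond was expected to stay long at the transition state, while the breaking C7-O2 bond should be only moderately stretched. The forecaster reasoned that the weak sulfur-oxygen bonding in the reactant and the easy pairing of bond breaking with bond making should ease the climb to the transition state.

The geometry of the saddle point comes first. The optimised structure has a C6-S1 distance of 2.35 Å at the transition state. The forecast of 2.45 Å for C6-S1 proved 0.10 Å too long, which counts as a hit. The same bond ends the path with a C6-S1 distance of 1.87 Å at the product end of the path.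

The carbon-oxygen bond starts from a C7-O2 distance of 1.43 Å at the reactant end of the path and stands at the saddle point with a C7-O2 distance of 1.94 Å at the transition state. For this bond, the forecast of 1.95 Å for C7-O2 proved 0.01 Å too long, which counts as a hit.

Energies come next, and what follows is electronic energy at ωB97X-D/def2-SVP on geometries from B3LYP-D3(BJ)/def2-SVP in the gas phase, with each barrier counted from the reactant at its lowest located minimum, wherever nothing else is named. For the two ends of the path, the calculation arrives at a reaction energy of 10.4 kcal/mol at ωB97X-D/def2-SVP//B3LYP-D3(BJ)/def2-SVP in the gas phase, in electronic energy, between the reactant and the product, each at its lowest located minimum. At this level, the strong driving force that the forecaster expected is not found. The climb from the reactant to the transition state comes out as a 29.1 kcal/mol barrier at ωB97X-D/def2-SVP//B3LYP-D3(BJ)/def2-SVP in the gas phase, in electronic energy, above the reactant at its lowest located minimum. The blind forecast of 19.0 kcal/mol for the barrier in electronic energy above the reactant at its lowest located minimum at ωB97X-D/def2-SVP//B3LYP-D3(BJ)/def2-SVP in the gas phase proved 10.1 kcal/mol too low.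

How far have the changing bonds come at the saddle point? By bond order is meant the Wiberg bond order in the IAO basis, by charge the IAO charge, at B3LYP-D3(BJ)/def2-SVP. The computed structure carries a bond order of 0.37 for C6-S1 at the transition state and a bond order of 0.44 for C7-O2. The remaining ring bonds stand at a bond order of 1.45 for C9-C7, a bond order of 2.24 for C6-C9 and a bond order of 1.15 for O2-S1.

The sulfur and oxygen atoms open the path as S1 with a charge of 0.32 e at the reactant end of the path and O2 with a charge of -0.49 e. At the saddle point stand S1 with a charge of 0.69 e at the transition state and O2 with a charge of -0.66 e.

Measured against the two ends of the path, C6-S1 has made 48% of its change in bond order, and C7-O2 has made 55% of its change in bond order. The two forming and breaking bonds have made 51% of their change in bond order on average. The path runs in one stage. As for the position of the saddle point on the path, the blind forecast that the transition state would be early does not hold: the transition state is central. A basis as small as def2-SVP describes oxidised sulfur poorly. With the geometries unchanged, a better level, ωB97M-V/def2-TZVP, gives this step a barrier of 23.5 kcal/mol and a reaction energy of -1.3 kcal/mol. By experiment this kind of rearrangement runs downhill, even where a calculation makes it uphill: in solution, propargylic sulfenates as a rule turn wholly into the allenyl sulfoxides.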